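The bonds to make and break are labelled in the reaction as drawn: `[BH3-:5][NH3+:8].c1ccc(/[CH:6]=[N:4]/c2ccoc2)cc1>>[BH2:5][NH2:8].c1ccc([CH2:6][NH:4]c2ccoc2)cc1`. The step drawn here, read from left to right, is a transfer of two hydrogens from an amine borane to an imine.

H8 passes from N8 to N4: H8-N8 breaks and H8-N4 forms. H5 passes from B5 to C6: B5-H5 breaks and H5-C6 forms. C6-N4 drops to a single bond. Both hydrogens come from the amine borane, and each end of the imine's double bond receives one of them.

The amine borane has just two heavy atoms, boron B5 and nitrogen N8, joined by a single bond and drawn with a formal minus charge on B5 and a formal plus charge on N8. B5 bears three hydrogens, H5 among them; N8 bears three hydrogens, H8 among them. Neither atom carries a carbon group.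

In the imine, C6 bears one hydrogen and a phenyl ring. N4 bears a furan ring, five-membered with one oxygen, and the ring carbon bound to N4 has no bond to that oxygen. N4 has no hydrogen as drawn.

On the product side, C6 bears the former H5, its original hydrogen, the phenyl ring and N4. N4 bears the former H8, C6 and the furan ring. The boron-nitrogen product has two hydrogens on B5 and two on N8, and it is drawn with no formal charges.

Barriers are told in electronic energy, at B3LYP-D3(BJ)/def2-SVP; no structure was relaxed in a solvent model: each such model acts on the gas-phase geometries as they are; barriers are heights above the separated molecules. In the gas phase this step's barrier is 5.5 kcal/mol; in a conductor-like polarizable continuum model of toluene it is 10.9 kcal/mol: the change of medium shifts the barrier by +5.4 kcal/mol. With 117 steps of this class counted, the same change of medium shifts the barrier by +5.2 kcal/mol in the median, and by +3.7 kcal/mol to +6.1 kcal/mol in eight of ten; this step, itself counted, lies within that span. When a further step of the class is taken up, add 5.2 kcal/mol to its barrier in the gas phase to estimate the one in the conductor-like model of toluene, the margin being 1.5 kcal/mol, the span's greatest distance from the median; the margin takes up the spread of the shift: how near a continuum model comes to a real solvent is another matter. On the present step 5.5 kcal/mol plus 5.2 kcal/mol comes out at 10.7 kcal/mol, while the conductor-like model of toluene gives 10.9 kcal/mol; the two lie 0.2 kcal/mol apart, inside the margin; with nothing added the gap would be 5.4 kcal/mol.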